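The ring where the bonds change is what I look for in the reaction as drawn: `C/[CH:9]=[CH:2]/[CH:1]=[CH2:7].CN(C)C(=O)C[CH:6]=[O:5]>>CN(C)C(=O)C[C@H:6]1[C@H:9](C)[CH:2]=[CH:1][CH2:7][O:5]1`. At the saddle point the reacting atoms C9, C2, C1, C7, O5 and C6 form a ring, and the transition state is exo. As drawn, from left to right, this step is a hetero-Diels-Alder reaction of a diene with a heterodienophile.

On the left stands the diene, `[CH2:7]=[CH:1]/[CH:2]=[CH:9]/C`, with a methyl group on C9 and a methylene end at C7. Its partner, `CN(C)C(=O)C[CH:6]=[O:5]`, is an aldehyde: C6 is the aldehyde carbon, O5 its oxygen, and a methylene group links C6 to the dimethylamide group. Two bonds form. C9-C6 joins the methyl-bearing end of the diene to the aldehyde carbon, and C7-O5 joins the methylene end to the oxygen. C2-C1 rises to a double bond. C9-C2 drops to a single bond, C1-C7 drops to a single bond, and C6-O5 drops to a single bond. The product, `C[C@@H:9]1[CH:2]=[CH:1][CH2:7][O:5][C@H:6]1CC(=O)N(C)C`, carries the methyl group on C9 and the dimethylamide side chain on C6, and these two ring carbons are neighbours.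

The saddle point and the minima on both sides were optimised at B3LYP-D3(BJ)/def2-SVP. Every other level here is a single point on those geometries. What barrier does each level give for this one saddle point, and what reaction energy? How far apart do the numbers stand from one level to the next?

Unless something else is named, an energy here is an electronic energy at B3LYP-D3(BJ)/def2-SVP in the gas phase and a barrier is counted from the separated molecules. Our starting point is a barrier of 18.1 kcal/mol at B3LYP-D3(BJ)/def2-SVP in the gas phase, in electronic energy, above the separated molecules. The step as a whole carries a -26.6 kcal/mol reaction energy at B3LYP-D3(BJ)/def2-SVP in the gas phase, in electronic energy, between the separate, relaxed molecules of the two sides.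

Next comes the level where only the basis set differs from the geometry's own level. The saddle point now stands at a barrier of 17.7 kcal/mol at B3LYP-D3(BJ)/6-31G(d)//B3LYP-D3(BJ)/def2-SVP in the gas phase, in electronic energy, above the separated molecules. Reactants to product, the calculation has a -26.0 kcal/mol reaction energy at B3LYP-D3(BJ)/6-31G(d)//B3LYP-D3(BJ)/def2-SVP in the gas phase, in electronic energy, between the separate, relaxed molecules of the two sides. With B3LYP-D3(BJ)/def2-SVP as the reference, B3LYP-D3(BJ)/6-31G(d)//B3LYP-D3(BJ)/def2-SVP moves the barrier, counted from the separated molecules, by no more than 0.4 kcal/mol, in electronic energy in the gas phase: the two values count as about the same.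

The next level keeps that basis set and drops the dispersion correction. For this step it yields a barrier of 28.1 kcal/mol at B3LYP/6-31G(d)//B3LYP-D3(BJ)/def2-SVP in the gas phase, in electronic energy, above the separated molecules. Across the whole step we read a -17.6 kcal/mol reaction energy at B3LYP/6-31G(d)//B3LYP-D3(BJ)/def2-SVP in the gas phase, in electronic energy, between the separate, relaxed molecules of the two sides. With B3LYP-D3(BJ)/def2-SVP as the reference, B3LYP/6-31G(d)//B3LYP-D3(BJ)/def2-SVP gives a barrier, counted from the separated molecules, that is 10.0 kcal/mol higher, in electronic energy in the gas phase.

The remaining level differs from the geometry's own level in both functional and basis set. Here the same saddle point comes out with a barrier of 23.5 kcal/mol at M06-2X/6-311+G(d,p)//B3LYP-D3(BJ)/def2-SVP in the gas phase, in electronic energy, above the separated molecules. The product side then stands at a -28.5 kcal/mol reaction energy at M06-2X/6-311+G(d,p)//B3LYP-D3(BJ)/def2-SVP in the gas phase, in electronic energy, between the separate, relaxed molecules of the two sides. With B3LYP-D3(BJ)/def2-SVP as the reference, M06-2X/6-311+G(d,p)//B3LYP-D3(BJ)/def2-SVP gives a barrier, counted from the separated molecules, that is 5.4 kcal/mol higher, in electronic energy in the gas phase.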